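`COC(=O)c1ccc(-c2cn[c:5]([N:7]=[N+:2]=[N-:6])[n:8]c2)cc1`

The bond to make is N8-N6: it forms between the end nitrogen of the azide group and a ring nitrogen of the pyrimidine, and no bond breaks. C5-N7 gains double-bond character. N2-N6, drawn as a double bond in the azide, becomes a bond inside the new ring.

The starting material is `COC(=O)c1ccc(-c2cn[c:5]([N:7]=[N+:2]=[N-:6])[n:8]c2)cc1`, a methyl benzoate that carries a pyrimidine ring para to the ester group. Going along the labels, C5 is the ring carbon that holds the azide, and N7 is the azide nitrogen attached to it. N2 is the middle nitrogen of the azide, with a formal plus charge, and N6 is the end nitrogen, with a formal minus charge. N8 is a ring nitrogen bonded directly to C5. The other neighbour of C5 is the second ring nitrogen, which carries no label.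

The benzene ring stands on the pyrimidine carbon opposite C5, with a hydrogen-bearing ring carbon on each side of it. The azide is the one group on a reacting atom; the aryl group and its ester are attached elsewhere.

The product is `COC(=O)c1ccc(-c2cn[c:5]3[n:7][n:2][n:6][n:8]3c2)cc1`, an isomer of the starting material: nothing enters and nothing leaves. It has a five-membered ring of one carbon and four nitrogens, a tetrazole, fused to the six-membered pyrimidine ring. C5 and N8 are the two atoms that the rings share, and N7, N2 and N6 make up the rest of the new ring. The drawn product carries no formal charges. The benzene ring stays on the same pyrimidine carbon, and the methyl ester stays para to it, unchanged.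

A card of this reaction's class is counted over 38 reactions that we have computed ourselves, each with a path that joins its two ends; each is, as drawn, an azide-tetrazole ring closure; all of them start from a 2-azidopyrimidine with a group at position 5. At ωB97M-V/def2-TZVP//B3LYP-D3(BJ)/def2-SVP in the gas phase, all energies are electronic; a barrier counts from the minimum at the reactant end of the path. The card's median barrier is 24.2 kcal/mol, and eight of ten of its barriers lie between 23.9 kcal/mol and 24.5 kcal/mol. Tried on its own members, each left out in turn, the median of the others misses the calculated barrier by 0.2 kcal/mol on the mean; 100% of these estimates lie within two kcal/mol. The card's estimate for this reaction, made without it, comes to 24.2 kcal/mol. Calculated, the barrier is 24.1 kcal/mol. Against the card's middle eight tenths this barrier lies inside the span. The estimate came out 0.1 kcal/mol too high, a miss about as large as the card's mean error of 0.2 kcal/mol. At the saddle point, for N8-N6 eight of ten of the card's reactions have 1.93 Å to 1.94 Å, the card estimates 1.93 Å, and the calculation gives 1.93 Å. As judged by how far its bonds have changed, the saddle point is early.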